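In `Fc1c[cH:2][cH:8][cH:10][c:6]1[O:4][CH2:3][CH:9]=[CH2:1]` an allyl group hangs on the ether oxygen O4, which is bonded to the ring carbon C6. On one side of C6 sits the carbon that bears fluorine, on the other side C10, which carries a hydrogen. The allyl chain runs from O4 through the methylene carbon C3 and the middle carbon C9 to the terminal methylene carbon C1.

Which bonds must change to give `FC1=C[CH:2]=[CH:8][C@@H:10]([CH2:1][CH:9]=[CH2:3])[C:6]1=[O:4]`? O4-C3 breaks. C10-C1 forms. C6-O4 rises to a double bond, C3-C9 rises to a double bond, and C9-C1 drops to a single bond. In the ring C10-C6 and C10-C8 end as single bonds in the product, beside a double bond C8-C2. The atoms C1, C9, C3, O4, C6 and C10 make up a ring of six at the transition state, which has the boat shape; C8-C2 lies outside that ring.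

What would one expect from the structures alone? The forecaster reasoned that the six atoms reorganise through a single transition state, so the path should run in one stage with no hidden intermediate. It reasoned that the ring loses its special stabilisation on the way, and that the product is itself costly, so the transition state should be central. The forecaster thought the ether bond weak and polar, and it thought that a ring carbon would resist taking on a fourth neighbour; breaking should therefore run before forming. The forecaster judged that the boat arrangement and the sacrifice of the ring's stabilisation should both add to the barrier.

Two conventions come before the numbers. For the energies, unless something else is named, an energy here is an electronic energy at B3LYP-D3(BJ)/def2-SVP in the gas phase, and a barrier is counted from the minimum at the reactant end of the path. For the bonds, by bond order is meant the Wiberg bond order in the IAO basis, by charge the IAO charge.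

Where do the two key bonds stand at the start of the stretch? In the calculation, at 3% of the stretch of the path in which the bonds change the electronic energy at B3LYP-D3(BJ)/def2-SVP in the gas phase is 14.9 kcal/mol above the minimum at the reactant end of the path, with C10-C1 at 2.71 Å (bond order 0.03), O4-C3 at 1.53 Å (0.85).

The next thing to look at is the top of the path. On its location, the transition state lies at 56% of the stretch of the path in which the bonds change. Concerning that position, the blind forecast that the transition state would be central holds: judged by how far the bond changes have come, the transition state is central.

How high is the top? The path's own summit corresponds to a 36.1 kcal/mol barrier in electronic energy above the minimum at the reactant end of the path at B3LYP-D3(BJ)/def2-SVP in the gas phase. A single-point energy on the same geometries yields a 43.2 kcal/mol barrier in electronic energy above the minimum at the reactant end of the path at ωB97M-V/def2-TZVP//B3LYP-D3(BJ)/def2-SVP in the gas phase. For the height, the blind forecast of 36.0 kcal/mol for the barrier in electronic energy above the minimum at the reactant end of the path at B3LYP-D3(BJ)/def2-SVP in the gas phase was 0.1 kcal/mol too low, which counts as a hit.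

Do the two bonds change together or one after the other? O4-C3 reaches half of its change at 35% of the stretch of the path in which the bonds change, whereas C10-C1 reaches half of its change at 66% of that stretch. As to the sequence, the blind forecast that O4-C3 would change before C10-C1 along the path holds: along the path C10-C1 lags behind O4-C3.

Is there any pause on the way? The forecast that the path would run in one stage holds: the path has a single stage.

What remains is the product end, where the new carbon-carbon contact and the old ether contact are worth a look again. There, at 99% of the stretch of the path in which the bonds change the electronic energy at B3LYP-D3(BJ)/def2-SVP in the gas phase is 22.9 kcal/mol above the minimum at the reactant end of the path, with C10-C1 at 1.67 Å (bond order 0.86), O4-C3 at 2.59 Å (0.02).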